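`C[Si](C)(C)C[C:1](/[CH:3]=[CH:8]\[CH:2]=[CH2:4])=[CH2:5]>>C[Si](C)(C)C[C:1]1=[CH:3][CH:8]=[CH:2][CH2:4][CH2:5]1`

`OC[C:1](/[CH:3]=[CH:8]\[CH:2]=[CH2:4])=[CH2:5]>>OC[C:1]1=[CH:3][CH:8]=[CH:2][CH2:4][CH2:5]1`

The two reactions shown share their class: either one, taken from left to right as drawn, is a 6 pi electrocyclic ring closure.

The single change between the two structures is the group on C1: the (trimethylsilyl)methyl member carries a methylene bearing a trimethylsilyl group there, the hydroxymethyl member a methylene bearing a hydroxyl group. The rest of the drawing is shared, so one account does for both members. Left-hand side: an open chain of six carbons, running C5, C1, C3, C8, C2, C4, with double bonds at C1-C5, C3-C8 and C2-C4. Right-hand side: a six-membered ring of those same six carbons, closed between the two chain ends. C4-C5 forms, a new bond joining two methylene carbons. C1-C3 rises to a double bond, and so does C2-C8. C1-C5 drops to a single bond, as do C3-C8 and C2-C4. Now the group's position. On both sides it sits directly on C1, an atom whose bonds change. On the left, C1 is an inner carbon of the chain, bonded to the chain end C5. On the right, C1 is a ring carbon, bonded to C5, one of the two atoms of the new bond. The silicon and the oxygen each stand on the group's methylene, two bonds from C1.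

The four numbers rest on the structures optimised at B3LYP-D3(BJ)/def2-SVP; neither the kind of energy nor the medium changes: each number is an electronic reaction energy in the gas phase; which member has the lower, that is the more negative, reaction energy is said only for differences above 1.0 kcal/mol; a reaction energy is, for both members, the difference between the reactant and the product, each at its lowest located minimum, left-hand side subtracted from right-hand side.

At B3LYP-D3(BJ)/def2-SVP the (trimethylsilyl)methyl member shows a reaction energy of -22.1 kcal/mol, the hydroxymethyl member one of -20.1 kcal/mol; the difference comes to 2.0 kcal/mol, and the lower value belongs to the (trimethylsilyl)methyl member.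

At B3LYP-D3(BJ)/def2-TZVP, -18.4 kcal/mol is computed as the reaction energy of the (trimethylsilyl)methyl member, -17.5 kcal/mol as that of the hydroxymethyl member: too close to call, the difference being 0.9 kcal/mol.

The hydroxymethyl member's reaction energy less the (trimethylsilyl)methyl member's equals the energy of an exchange on paper, in which the hydroxymethyl member's reaction runs forwards and the (trimethylsilyl)methyl member's backwards.

From B3LYP-D3(BJ)/def2-SVP to B3LYP-D3(BJ)/def2-TZVP, +3.7 kcal/mol is the shift of the (trimethylsilyl)methyl member's reaction energy and +2.6 kcal/mol that of the hydroxymethyl member's; that takes the difference from +2.0 kcal/mol to +0.9 kcal/mol: a change of 1.1 kcal/mol.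

For this class the count runs over 108 pairs, which draw on 88 reactions: the median shift of a reaction energy is 3.0 kcal/mol in size, the median change of a difference 0.5 kcal/mol; eight in ten differences change by 0.8 kcal/mol or less; 81 pairs can be ranked at B3LYP-D3(BJ)/def2-SVP, and at B3LYP-D3(BJ)/def2-TZVP the ranking is unchanged in 63, reversed in none and lost, as too close, in 18; that count includes this pair.

Looking ahead to the next pair of this class, take the difference at B3LYP-D3(BJ)/def2-TZVP to be its value at B3LYP-D3(BJ)/def2-SVP: within 0.8 kcal/mol of that value eight times out of ten; the lower member stays the lower in 63 of 81 pairs that can be ranked; single reaction energies are shifted at least twice as much, 3.0 kcal/mol against 0.5 kcal/mol in the median; what is measured is the change of level, not the error of either level.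

Held against that rule, this pair's difference changes by 1.1 kcal/mol, outside the rule's 0.8 kcal/mol; the ranking that can be given at B3LYP-D3(BJ)/def2-SVP, with the (trimethylsilyl)methyl member lower, is too close to call at B3LYP-D3(BJ)/def2-TZVP.

How often such an estimate holds was counted on some computed cases of the class; for further cases it may hold less often.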